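Two bonds have to be made in `Clc1ccc([N:2]=[N+:6]=[N-:9])cc1.CC(=O)OC[C:4]#[C:7]C>>CC(=O)OC[c:4]1[n:2](-c2ccc(Cl)cc2)[n:6][n:9][c:7]1C`: N2-C4 and N9-C7. None has to be broken outright: C4 and C7 remain bonded to each other, as do N6 and N9. N2 and N9 are the two ends of the azide chain, with N6 at its centre and the chlorophenyl ring on N2. C4 and C7 are the two carbons of the triple bond; C4 carries the methylene group that bears the ester, and C7 carries the methyl group. The product contains a five-membered ring of three nitrogens and two carbons.

The step drawn here, read from left to right, is a 1,3-dipolar cycloaddition of an azide to an alkyne.

Between the separated molecules and that ring stands a saddle point. It and the minima on both sides were optimised at B3LYP-D3(BJ)/def2-SVP, and every other level named here is a single point on those structures. How high is the saddle point, what is the reaction energy, and how far do these two numbers differ from one level to another?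

Here the level is B3LYP-D3(BJ)/def2-SVP in the gas phase, energies are told in electronic energy and a barrier is measured from the separated molecules, save where something else is named. For the level of the optimisation, the calculation puts the saddle point at a 12.1 kcal/mol barrier above the separated molecules, in electronic energy at B3LYP-D3(BJ)/def2-SVP in the gas phase. The far end of the path brings a reaction energy that comes to -73.3 kcal/mol between the separate, relaxed molecules of the two sides, in electronic energy at B3LYP-D3(BJ)/def2-SVP in the gas phase.

The basis set alone is exchanged in the next level. On the same geometries it yields a 10.7 kcal/mol barrier above the separated molecules, in electronic energy at B3LYP-D3(BJ)/6-31G(d)//B3LYP-D3(BJ)/def2-SVP in the gas phase and a reaction energy that comes to -74.7 kcal/mol between the separate, relaxed molecules of the two sides, in electronic energy at B3LYP-D3(BJ)/6-31G(d)//B3LYP-D3(BJ)/def2-SVP in the gas phase. With B3LYP-D3(BJ)/def2-SVP as the reference, B3LYP-D3(BJ)/6-31G(d)//B3LYP-D3(BJ)/def2-SVP gives a barrier, counted from the separated molecules, that is 1.4 kcal/mol lower, in electronic energy in the gas phase.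

Taking the dispersion term away from that level gives the next one. The saddle point now stands at an 18.8 kcal/mol barrier above the separated molecules, in electronic energy at B3LYP/6-31G(d)//B3LYP-D3(BJ)/def2-SVP in the gas phase, and the two sides of the step are separated by a reaction energy that comes to -65.6 kcal/mol between the separate, relaxed molecules of the two sides, in electronic energy at B3LYP/6-31G(d)//B3LYP-D3(BJ)/def2-SVP in the gas phase. With B3LYP-D3(BJ)/def2-SVP as the reference, B3LYP/6-31G(d)//B3LYP-D3(BJ)/def2-SVP gives a barrier, counted from the separated molecules, that is 6.7 kcal/mol higher, in electronic energy in the gas phase.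

The basis set stays as it is for the next level, which carries another name. On those geometries this level yields a 16.9 kcal/mol barrier above the separated molecules, in electronic energy at M06-2X/6-31G(d)//B3LYP-D3(BJ)/def2-SVP in the gas phase and a reaction energy that comes to -77.6 kcal/mol between the separate, relaxed molecules of the two sides, in electronic energy at M06-2X/6-31G(d)//B3LYP-D3(BJ)/def2-SVP in the gas phase. With B3LYP-D3(BJ)/def2-SVP as the reference, M06-2X/6-31G(d)//B3LYP-D3(BJ)/def2-SVP gives a barrier, counted from the separated molecules, that is 4.8 kcal/mol higher, in electronic energy in the gas phase.

Two levels remain, one name with two basis sets. The one that shares its basis set with the optimisation comes to a 16.8 kcal/mol barrier above the separated molecules, in electronic energy at ωB97X-D/def2-SVP//B3LYP-D3(BJ)/def2-SVP in the gas phase and a reaction energy that comes to -79.9 kcal/mol between the separate, relaxed molecules of the two sides, in electronic energy at ωB97X-D/def2-SVP//B3LYP-D3(BJ)/def2-SVP in the gas phase. With B3LYP-D3(BJ)/def2-SVP as the reference, ωB97X-D/def2-SVP//B3LYP-D3(BJ)/def2-SVP gives a barrier, counted from the separated molecules, that is 4.7 kcal/mol higher, in electronic energy in the gas phase.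

The last level has the other basis set. On the same geometries its numbers for the step are an 18.4 kcal/mol barrier above the separated molecules, in electronic energy at ωB97X-D/6-311+G(d,p)//B3LYP-D3(BJ)/def2-SVP in the gas phase and a reaction energy that comes to -74.2 kcal/mol between the separate, relaxed molecules of the two sides, in electronic energy at ωB97X-D/6-311+G(d,p)//B3LYP-D3(BJ)/def2-SVP in the gas phase. With B3LYP-D3(BJ)/def2-SVP as the reference, ωB97X-D/6-311+G(d,p)//B3LYP-D3(BJ)/def2-SVP gives a barrier, counted from the separated molecules, that is 6.3 kcal/mol higher, in electronic energy in the gas phase.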